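Notes to self, on which bonds have to be made and broken in `C[N+:9](=[CH2:4])[N-:7]C(=O)C(F)(F)F.CS(=O)(=O)[C:2](C)=[CH2:8]>>CS(=O)(=O)[C@@:2]1(C)[CH2:4][N:9](C)[N:7](C(=O)C(F)(F)F)[CH2:8]1`. The step drawn here, read from left to right, is a 1,3-dipolar cycloaddition of an azomethine imine to an alkene. C4-C2 forms and N7-C8 forms: those are the two new bonds. Nothing has to break outright in the drawing. C4-N9 drops to a single bond, and C2-C8 drops to a single bond.

The azomethine imine `[CH2:4]=[N+:9](C)[N-:7]C(=O)C(F)(F)F` is built on a chain of three atoms: C4, N9 and N7. C4 is a methylene end, double-bonded to N9. N9 is the middle atom, with a methyl group and the formal plus charge. N7 has the formal minus charge and a trifluoroacetyl group, attached through its carbonyl carbon. The alkene `[CH2:8]=[C:2](C)S(C)(=O)=O` has C8 as its methylene end. C2, the other carbon of the double bond, has a methyl group and a methylsulfonyl group, attached through sulfur.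

The product `C[N:9]1[CH2:4][C@:2](C)(S(C)(=O)=O)[CH2:8][N:7]1C(=O)C(F)(F)F` has a five-membered ring of C2, C4, N9, N7 and C8, and neither nitrogen has a formal charge there. C2 is bonded to the methyl carbon, the sulfur, C4 and C8, and it is a stereocentre, drawn as one configuration. The transition state has the exo shape, with methylsulfonyl as the reference group on the alkene.

Barriers are heights above the separated molecules; all barriers rest on electronic energies from B3LYP-D3(BJ)/def2-SVP; every structure stays as optimised in the gas phase; a solvent model changes the energy alone. This step's barrier stands at 3.6 kcal/mol in a conductor-like polarizable continuum model of acetonitrile and at 2.7 kcal/mol in the SMD (solvation model based on density) continuum model of acetonitrile: the change of model shifts the barrier by -0.9 kcal/mol. In the class as counted, 247 steps, the shift of the barrier has -0.7 kcal/mol as its median and -1.2 kcal/mol to -0.4 kcal/mol as the span of eight in ten; this step belongs to those counted and lies within that span. Where a further step of this class comes in, take 0.7 kcal/mol off the value in the conductor-like model of acetonitrile, and the result estimates that step's barrier in the SMD model of acetonitrile, the margin being 0.5 kcal/mol, the farthest that the span runs from its median; the margin tells how well the one model's barrier can stand in for the other's, nothing on either model's accuracy; with 0.5 kcal/mol of margin on 0.7 kcal/mol, eight cases of ten share the sign of the shift, while its size runs from -1.2 kcal/mol to -0.4 kcal/mol. Worked through for this step, 3.6 kcal/mol less 0.7 kcal/mol equals 2.9 kcal/mol; the calculation in the SMD model of acetonitrile gives 2.7 kcal/mol; the two lie 0.2 kcal/mol apart, inside the margin; the barrier in the conductor-like model of acetonitrile, left as it is, lies 0.9 kcal/mol from the value computed in the SMD model of acetonitrile. On the same geometries the more reliable ωB97M-V/def2-TZVP puts this step's gas-phase barrier 8.6 kcal/mol higher than B3LYP-D3(BJ)/def2-SVP does.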